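In `N/[N:5]=[CH:3]/[CH:7]=O>>N[NH:5][CH:3]=[C:7]=O`, the bond to be made is N5-H7 and the bond to be broken is C7-H7. A hydrogen-nitrogen bond forms, a carbon-hydrogen bond breaks, a carbon-carbon single bond becomes a double bond and a carbon-nitrogen double bond becomes a single bond: this step and the other members of its class, steps that start from one molecule, taken from two public data sets and computed anew, share this pattern of bonds. Membership goes by the changing bonds and by which of them share an atom, not by what else the molecule bears; the largest member has 8 non-hydrogen atoms.

The reactant is the hydrazone of glyoxal, an open chain of five non-hydrogen atoms. Its aldehyde carbon, C7, bears H7 and a double bond to oxygen, and a single bond joins it to C3. C3 carries one hydrogen of its own and a double bond to N5. N5 carries an amino group and no hydrogen, and the double bond is drawn with the amino group and C7 on opposite sides. H7 starts on C7 and ends on N5, two atoms that are not bonded to each other and share C3 as their neighbour. At the saddle point, N5, C3, C7 and H7 form a ring of four atoms. C7-C3 rises to a double bond and C3-N5 drops to a single bond. The product is a ketene: C7 now bears double bonds to C3 and to oxygen and no hydrogen, and N5 bears the former H7 beside its amino group.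

Measured from the minimum at the reactant end of the path, the two barriers share one level, B3LYP-D3(BJ)/def2-SVP in the gas phase, which also gave geometries and harmonic frequencies; in this class one molecule passes through the saddle point. A barrier with zero-point energy is the electronic barrier plus the change in the energy that vibrations retain at absolute zero. This step's barrier goes from 71.0 kcal/mol in electronic energy to 67.2 kcal/mol with zero-point energy: by -3.8 kcal/mol. The class is counted over 89 steps: their median correction is -4.1 kcal/mol, and four in five of them fall between -4.6 kcal/mol and -3.7 kcal/mol; the step told here lies inside that range. On a further step of the class take 4.1 kcal/mol off the electronic barrier and keep a margin of 0.5 kcal/mol: that held in at least four of five counted steps. 71.0 kcal/mol less 4.1 kcal/mol leaves 66.9 kcal/mol; computed: 67.2 kcal/mol; the gap, 0.3 kcal/mol, lies inside the margin.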